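Take the groups at the reacting atoms first, and read them off this reaction: `C[N-:5][N+:9]#[C:8]C(F)(F)F.CO[C:1](C)=[CH2:7]>>CO[C@@:1]1(C)[C:8](C(F)(F)F)=[N:9][N:5](C)[CH2:7]1`. As drawn, from left to right, this step is a 1,3-dipolar cycloaddition of a nitrile imine to an alkene. What does the nitrile imine carry? N5, with the formal negative charge, bears a methyl group; N9, with the formal positive charge, stands between N5 and C8; and C8 bears a trifluoromethyl group. And the alkene? You see C1 with a methoxy group and a methyl group, and at the other end of the double bond you see C7, a methylene end with its two hydrogens. Which bonds change as drawn? Two bonds form: C8-C1 and N5-C7. C1-C7 drops to a single bond. C8-N9 is a triple bond on the left and a double bond on the right. In the product you count a ring of five atoms, C1, C8, N9, N5 and C7, and neither nitrogen has a formal charge. C1 is a stereocentre there, with the methoxy group, the methyl group, C7 and C8 around it. Barriers are heights above the separated molecules; nothing was optimised in a solvent model: the gas-phase geometries are kept, and the energy in such a model is computed on them as they are; the barriers told here are electronic energies, all at B3LYP-D3(BJ)/def2-SVP. From the gas phase to a conductor-like polarizable continuum model of toluene this step's barrier goes from 7.1 kcal/mol to 8.1 kcal/mol, and the shift is +1.0 kcal/mol. Looking at all 217 counted steps of this class, eight of ten shifts lie from +0.8 kcal/mol to +1.7 kcal/mol, around a median of +1.2 kcal/mol; this step, itself counted, lies within that span. With a further step of the class in view, its barrier in the gas phase plus 1.2 kcal/mol stands for the one in the conductor-like model of toluene, plus or minus 0.5 kcal/mol, the farthest that the span runs from its median; the margin tells how well the one medium's barrier can stand in for the other's, nothing on the continuum model's accuracy. With this step's own numbers the rule reads 7.1 kcal/mol plus 1.2 kcal/mol, or 8.3 kcal/mol, beside 8.1 kcal/mol computed in the conductor-like model of toluene; the gap, 0.2 kcal/mol, lies inside the margin; had nothing been added, 1.0 kcal/mol would lie between the two.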